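Which number is the barrier of this step, when one saddle point can be quoted in so many ways?

Let us start from the drawing: `FC(F)[CH2:6][OH:8].FC(F)[C:9](C1CCCC1)=[O:7]>>FC(F)[CH:6]=[O:8].FC(F)[C@@H:9](C1CCCC1)[OH:7]`. On the left, C6 carries O8, H6 and a difluoromethyl group, and O8 carries H8. The partner has C9 as its carbonyl carbon, double-bonded to O7, and C9 carries a second difluoromethyl group and a cyclopentyl group. Going across the arrow, H6-C6 breaks, O8-H8 breaks, H6-C9 forms and H8-O7 forms. C6-O8 rises to a double bond, and C9-O7 drops to a single bond.

As drawn, from left to right, this step is an uncatalysed transfer of two hydrogens from an alcohol to a carbonyl group.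

How high is the saddle point of this step? What becomes of that height when the kind of energy changes, and what when the level of theory or the solvent changes?

We need one reference point to begin with. Unless something else is named, barriers are counted from the separated molecules and given in electronic energy, in the gas phase, at ωB97M-V/def2-TZVP//B3LYP-D3(BJ)/def2-SVP. The calculation gives the step a barrier of 30.9 kcal/mol at ωB97M-V/def2-TZVP//B3LYP-D3(BJ)/def2-SVP in the gas phase, in electronic energy, above the separated molecules.

Now hold the structures fixed and change the kind of energy, one move at a time. With zero-point energy, the step has a barrier of 27.6 kcal/mol at ωB97M-V/def2-TZVP//B3LYP-D3(BJ)/def2-SVP in the gas phase, in electronic energy with zero-point energy, above the separated molecules. Enthalpy comes next, with a barrier of 27.0 kcal/mol at ωB97M-V/def2-TZVP//B3LYP-D3(BJ)/def2-SVP in the gas phase, in enthalpy, above the separated molecules. Free energy then brings a barrier of 40.9 kcal/mol at ωB97M-V/def2-TZVP//B3LYP-D3(BJ)/def2-SVP in the gas phase, in free energy (harmonic, 1 atm), above the separated molecules.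

Free energy also opens the question of how to treat the soft vibrations. The treatment of low modes after Grimme gives each vibration an entropy that lies between that of a harmonic oscillator and that of a free rotor, the softer the vibration the closer to the rotor, while zero-point energy and enthalpy stay harmonic. Treated that way, the step has a barrier of 41.6 kcal/mol at ωB97M-V/def2-TZVP//B3LYP-D3(BJ)/def2-SVP in the gas phase, in free energy (low modes after Grimme, 1 atm), above the separated molecules.

The standard state is the remaining choice. Changing it gives a barrier of 39.0 kcal/mol at ωB97M-V/def2-TZVP//B3LYP-D3(BJ)/def2-SVP in the gas phase, in free energy (harmonic, 1 M), above the separated molecules, and beside that stands a barrier of 39.7 kcal/mol at ωB97M-V/def2-TZVP//B3LYP-D3(BJ)/def2-SVP in the gas phase, in free energy (low modes after Grimme, 1 M), above the separated molecules.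

Next, keep the geometries and go back to electronic energy, changing only the level of theory. With the saddle point and the minima on both sides kept as optimised at B3LYP-D3(BJ)/def2-SVP, the barrier in electronic energy above the separated molecules in the gas phase comes to 20.9 kcal/mol at B3LYP-D3(BJ)/def2-SVP, 27.3 kcal/mol at M06-2X/6-31G(d), 19.0 kcal/mol at PBE0-D3(BJ)/def2-SVP, 24.0 kcal/mol at ωB97X-D/def2-SVP and 30.9 kcal/mol at ωB97M-V/def2-TZVP.

Each of these can also be read against the level of the geometries themselves. Taking them in turn, in electronic energy in the gas phase, the change from B3LYP-D3(BJ)/def2-SVP to M06-2X/6-31G(d)//B3LYP-D3(BJ)/def2-SVP raises the barrier, counted from the separated molecules, by 6.4 kcal/mol. For the next one, in electronic energy in the gas phase, the change from B3LYP-D3(BJ)/def2-SVP to PBE0-D3(BJ)/def2-SVP//B3LYP-D3(BJ)/def2-SVP lowers the barrier, counted from the separated molecules, by 1.9 kcal/mol. The remaining comparison is this: in electronic energy in the gas phase, the change from B3LYP-D3(BJ)/def2-SVP to ωB97X-D/def2-SVP//B3LYP-D3(BJ)/def2-SVP raises the barrier, counted from the separated molecules, by 3.1 kcal/mol.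

The solvent shifts come last, with two continuum models for each of two solvents. For the first solvent, going from the gas phase to a conductor-like polarizable continuum model of toluene at B3LYP-D3(BJ)/def2-SVP, in electronic energy, raises the barrier, counted from the separated molecules, by 1.2 kcal/mol, and going from the gas phase to the SMD (solvation model based on density) continuum model of toluene at B3LYP-D3(BJ)/def2-SVP, in electronic energy, raises the barrier, counted from the separated molecules, by 1.2 kcal/mol. For the second solvent, going from the gas phase to a conductor-like polarizable continuum model of acetonitrile at B3LYP-D3(BJ)/def2-SVP, in electronic energy, raises the barrier, counted from the separated molecules, by 2.1 kcal/mol, and going from the gas phase to the SMD (solvation model based on density) continuum model of acetonitrile at B3LYP-D3(BJ)/def2-SVP, in electronic energy, raises the barrier, counted from the separated molecules, by 1.3 kcal/mol.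

Where does the step lead?

The step has a 3.8 kcal/mol reaction energy at B3LYP-D3(BJ)/def2-SVP in the gas phase, in electronic energy, between the minima at the two ends of the path.

The path ends on a 2.8 kcal/mol reaction energy at ωB97M-V/def2-TZVP//B3LYP-D3(BJ)/def2-SVP in the gas phase, in electronic energy, between the minima at the two ends of the path.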